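`c1(c(c(O)c(C)c2CC[C@@](C[N:9]3CCN(c4ccc(Cl)cc4)CC3)(Oc21)C)C)C.[CH2:5](C(=O)NC)[Cl:6]`

At the saddle point of this step, how long are the two bonds at C5, and how high is the climb to it?

The step as drawn is `c1(c(c(O)c(C)c2CC[C@@](C[N:9]3CCN(c4ccc(Cl)cc4)CC3)(Oc21)C)C)C.[CH2:5](C(=O)NC)[Cl:6]>>C1C[N+:9](CCN1c1ccc(Cl)cc1)([CH2:5]C(=O)NC)C[C@@]1(CCc2c(C)c(c(C)c(c2O1)C)O)C.[Cl-:6]`. As drawn, the step is a substitution of halide by a tertiary amine.

Begin with the atoms that react. N9 stands in a six-membered ring with a second nitrogen, and that second nitrogen bears a chlorophenyl group. The third carbon neighbour of N9 is a methylene group, joined to the ring carbon that carries a methyl group and the ring oxygen. The substrate also holds a hydroxyl group on a benzene ring with three methyl groups, and no bond at that ring changes in this step. Its chlorophenyl group has a chlorine of its own, and that chlorine stays in place as drawn. C5 carries two hydrogens, Cl6 and the carbonyl carbon of the amide. One bond forms, N9-C5, and one breaks, C5-Cl6. In the product N9 has four carbon neighbours and a formal positive charge, and Cl6 is a chloride ion.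

What are the lengths of these two bonds? The chloroacetamide brings a C5-Cl6 distance of 1.79 Å at the reactant end of the path. The computed saddle point shows lengths of 2.01 Å for N9-C5 and 2.36 Å for C5-Cl6 in the transition structure. For the new bond, the computation shows N9-C5 of length 1.50 Å in the path's last minimum.

How much of each bond is present at the saddle point? For this question, the charges and the Wiberg bond orders come from GFN2-xTB. The structure shows an N9-C5 bond order of 0.39 in the transition structure beside a C5-Cl6 bond order of 0.47.

Which partner gives electrons to the other? In the calculation, the substrate has given up charge at the transition state, and the chloroacetamide has taken up charge at the saddle point.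

How high is the climb, then? Energies and geometries were computed with OrbMol v2, which is a neural network potential. Values are gas-phase free energy (low modes after Grimme, 298 K, 1 atm), measured from the two partners' complex, unless noted. For this step the calculation gives a 35.0 kcal/mol barrier. A single initial conformer lies behind the barrier. The potential was built to copy ωB97M-V with def2-TZVPD.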